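I start with what is drawn. The ring `C[C:5]1=[CH:1][CH:7]=[CH:4]C1` carries a methyl group on C5, and the ring `Cl[C:5]1=[CH:1][CH:7]=[CH:4]C1` carries a chloro group on that same atom. Everything else is shared. In both rings a methylene links C4 and C5, and C1 stands next to C5. The partner in both reactions is acetaldehyde, `C[CH:8]=[O:9]`, with its methyl group on C8 and its oxygen O9.

Now I commit to the bonds. Two bonds form: C4-C8 and C5-O9. C7-C1 rises to a double bond. C4-C7 and C1-C5 drop to single bonds, and so does C8-O9. So the one change sits directly on an atom that gains a bond. In both members the reacting atoms form a ring of six atoms at the transition state, and the path is exo.

What should the group on C5 do? The forecaster reasoned that the diene would give electrons to the carbonyl. It expected the methyl group to strengthen that donation. It expected that group to support a partial positive charge on C5 as well. The forecaster thought that the chloro group would give some density to the ring. It argued that the same group would also pull density from the whole diene and weaken the donation. The forecaster concluded that the methyl member would have the lower barrier. It guessed a size for the gap as well.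

Energies are given in electronic energy at ωB97M-V/def2-TZVP//B3LYP-D3(BJ)/def2-SVP in the gas phase, unless something else is named, and a barrier is counted from the separated molecules. On the direction: the blind forecast that the methyl member would have the lower barrier holds: the barrier in electronic energy above the separated molecules at ωB97M-V/def2-TZVP//B3LYP-D3(BJ)/def2-SVP in the gas phase for the chloro member, 22.2 kcal/mol, is higher than that for the methyl member, 19.5 kcal/mol. The blind forecast of 1.5 kcal/mol for the gap by which the methyl member would lie below the other, both barriers taken in electronic energy above the separated molecules at ωB97M-V/def2-TZVP//B3LYP-D3(BJ)/def2-SVP in the gas phase, came out 1.2 kcal/mol too small, which counts as a hit. Read from one member to the other, the barrier in electronic energy above the separated molecules at ωB97M-V/def2-TZVP//B3LYP-D3(BJ)/def2-SVP in the gas phase of the chloro member lies 2.7 kcal/mol above that of the methyl member.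

I go to the transition states next. The changed atom is C5, and the bond to ask about is C5-O9. Then comes C4-C8, at the other end of the ring. Bond orders are Wiberg bond orders in the IAO basis, at B3LYP-D3(BJ)/def2-SVP. Setting the two members side by side, the two members are about the same in the C4-C8 distance, the C5-O9 distance, the share of its change in bond order that C4-C8 has made and the share of its change in bond order that C5-O9 has made, all at the transition state.

Now I take each member on its own. C4-C8 is further along than C5-O9 at the transition state of the methyl member. C4-C8 is further along than C5-O9 at the transition state of the chloro member. Placing the saddle point on the path, the transition state is central in both members.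

Where does the step end? The methyl member closes to `C[C@@H]1O[C@@]2(C)C=C[C@@H]1C2`, and the chloro member closes to `C[C@@H]1O[C@@]2(Cl)C=C[C@@H]1C2`. For these two ends, the reaction energy in electronic energy between the separate, relaxed molecules of the two sides at ωB97M-V/def2-TZVP//B3LYP-D3(BJ)/def2-SVP in the gas phase for the methyl member, -13.0 kcal/mol, and that for the chloro member, -12.1 kcal/mol, are about the same.

One check remains, at the level of the geometries. There, the barrier in electronic energy above the separated molecules at B3LYP-D3(BJ)/def2-SVP in the gas phase for the methyl member, 16.2 kcal/mol, is lower than that for the chloro member, 18.9 kcal/mol.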